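`C[SiH2:3][CH2:9]/[CH:5]=[CH:8]/[N+](=O)[O-]`

Start with two bonds, everyone: Si3-C8 has to form and Si3-C9 has to break. Here is the step as drawn: `C[SiH2:3][CH2:9]/[CH:5]=[CH:8]/[N+](=O)[O-]>>C[SiH2:3][C@@H:8]([N+](=O)[O-])[CH:5]=[CH2:9]`. Read the left side with me. Si3 carries a methyl group and two hydrogens, and it is bonded to the methylene carbon C9. C9 is joined to C5, C5 is double-bonded to C8, and C8 bears the nitro group. Now the right side. Si3 is bonded to C8, and C8 has four different substituents: Si3, the nitro group, C5 and a hydrogen. The product is drawn with a defined configuration at C8. C9 is now a terminal methylene carbon. You can see two further changes in the drawing: C9-C5 rises to a double bond, and C5-C8 drops to a single bond. The methyl group stays on Si3 and the nitro group stays on C8, so silicon has travelled from one end of the three-carbon chain to the other.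

As drawn, from left to right, this step is a 1,3-silyl shift of an allylsilane.

You will need two conventions for the numbers. The setting, unless another is named: electronic energy, B3LYP-D3(BJ)/def2-SVP, the gas phase; a barrier is measured from the minimum at the reactant end of the path. Also, by bond order is meant the Wiberg bond order in the IAO basis.

Now walk the path with me, and keep your eye on Si3 and its two carbons, C8 and C9: 24% into the stretch of the path in which the bonds change, the electronic energy at B3LYP-D3(BJ)/def2-SVP in the gas phase stands at 29.1 kcal/mol above the minimum at the reactant end of the path; Si3-C8 is 2.75 Å long (bond order 0.04), Si3-C9 is 2.09 Å long (0.63).

Can you say where the transition state lies? The transition state comes at 57% of the stretch of the path in which the bonds change.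

And how far have the two bonds changed at that saddle point? At the transition state the two forming and breaking bonds stand, on average, at 50% of their change in bond order; under 40% counts as early and over 60% as late, so it is central; the per cent of the stretch measures something else, the place on the way.

Which of the two has come further there? Si3-C9 is further along than Si3-C8 at the transition state.

How high is the climb to it? The calculation gives a barrier of 42.3 kcal/mol in electronic energy above the minimum at the reactant end of the path at B3LYP-D3(BJ)/def2-SVP in the gas phase. Beside it stands a barrier of 42.0 kcal/mol in electronic energy above the minimum at the reactant end of the path at ωB97M-V/def2-TZVP//B3LYP-D3(BJ)/def2-SVP in the gas phase.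

Do Si3-C8 and Si3-C9 change together, or one after the other? Along the path Si3-C8 lags behind Si3-C9.

At what point of the stretch does each bond reach the middle of its change? Si3-C9 is half changed at 39% of the stretch of the path in which the bonds change, and Si3-C8 is half changed at 71% of that stretch.

Stay with Si3, C8 and C9 on the other side of the transition state: 75% into the stretch of the path in which the bonds change, the electronic energy at B3LYP-D3(BJ)/def2-SVP in the gas phase stands at 37.1 kcal/mol above the minimum at the reactant end of the path; Si3-C8 is 2.18 Å long (bond order 0.47), Si3-C9 is 2.62 Å long (0.08).

The point at 75% of that stretch is not the path's end: its energy stands 34.5 kcal/mol above the minimum at the product end of the path. The step as a whole carries a reaction energy in electronic energy between the minima at the two ends of the path at B3LYP-D3(BJ)/def2-SVP in the gas phase that comes to 2.6 kcal/mol.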